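Bonds first, with the step in view: `[Rh+2:4]<-1<-2<-3<-4(<-[n:3]5ccccc5-c5[cH:6]cn(-c6cccc(C#N)c6)n5)(<-[cH]5[cH]4[cH]1[cH]3[cH-]52)[O:2]C(C(C)(C)C)=[O:1]>>[Rh+2:4]<-1<-2<-3<-45(<-[O:2]=C([OH:1])C(C)(C)C)(<-[cH]6[cH-]4[cH]3[cH]2[cH]61)<-[n:3]1ccccc1-c1nn(c[c:6]51)-c1cccc(c1)C#N` By the drawing, Rh4-C6 and H6-O1 form, and C6-H6 breaks. The step is a metalation of an aromatic carbon by rhodium, with the proton passed to a bound carboxylate. At the start Rh4 bears cyclopentadienyl and pivalate. The neural network potential OrbMol v2 supplied the structures and energies. Reading the metal's other contacts, N3 of the pyridine ring sits on Rh4, the pivalate is attached through O2, and O1 is its free carbonyl oxygen. It is not drawn, but at the start C6 is in contact with Rh4. The complex is a singly charged cation, taken without a counterion. Opening the carboxylate chelate comes before this step and is not in the barrier.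

The forecaster had the drawing, the type of step and a note on the start, and no number. It reasoned that much of the usual cost, opening a chelating carboxylate and bringing the carbon-hydrogen bond to the metal, had been paid before the reference minimum, leaving a proton shift from C6 to the free carbonyl oxygen O1. It took the electron-rich pyrazole carbon to be nucleophilic and drawn to the cationic metal, which acidified H6, while the strongly donating pivalate made O1 a good base. With the plain cyclopentadienyl ring leaving the metal electrophilic and uncrowded, it settled on a small barrier. It pictured a fairly central saddle that was advanced at the metal-carbon bond, with C6 almost at its final distance from the metal, C6-H6 clearly stretched and the proton about shared. For the end, it weighed the strong metal-carbon bond and the new oxygen-hydrogen bond against the lost carbon-hydrogen bond, the weaker neutral acid donor and a little ring strain from fusing the metallacycle to the pyrazole, and it settled on mild exothermicity.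

Now the calculation. OrbMol v2 was fitted to ωB97M-V/def2-TZVPD, and a small network taught at that level on like steps corrected the electronic energies. Zero-point energy is left out of the electronic energies, and a hydrogen moves in this step. Gas-phase electronic energy is meant, measured from the starting form. The climb from the outset to the top comes to a barrier of 6.2 kcal/mol. A single starting conformer stands behind the barrier. On the barrier the forecaster offered 8.0 kcal/mol, which is 1.8 kcal/mol too high. The end lies 11.4 kcal/mol below the start, and the finish then faces a barrier of 17.6 kcal/mol for the way back. For the end minus the start the guess came to -4.0 kcal/mol, 7.4 kcal/mol too high.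

On to the geometry, starting with the metal and the carbon. Rh4-C6 runs from 2.43 Å at the outset to 2.17 Å at the top and to 2.02 Å at the finish. For Rh4-C6 in the transition structure the guess, 2.17 Å, equals what was computed. Next comes the bond that breaks. At the outset C6-H6 is 1.08 Å, at the top 1.28 Å. The guess of 1.33 Å for C6-H6 at the saddle came out 0.05 Å too long. The proton then settles on the carboxylate. H6-O1 goes from 1.37 Å at the top to 0.98 Å at the finish. At the top the angle C6-H6-O1 comes to 171°. Meanwhile the acid stays attached through O2. Rh4-O2 is 2.02 Å at the outset, 2.06 Å at the top and 2.13 Å at the finish. The angle O2-Rh4-C6 measures 98° at the top. The ring closed at the finish runs through Rh4, N3, the pyridine carbon, the pyrazole carbon and C6. At the top the angle N3-Rh4-C6 is 78°, at the finish 79°.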